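In `C=C[C:4]#[N+:5][O-:9].COC[CH:1]=[S:6]>>C=C[C:4]1=[N:5][O:9][C@H:1](COC)[S:6]1`, the bonds to be made are C4-S6 and O9-C1. Each links the two molecules, and the product holds a ring of five atoms: C4, N5, O9, C1 and S6. No bond is drawn as broken outright, but the drawing changes elsewhere: C4-N5 goes from a triple to a double bond, S6-C1 drops to a single bond, and the formal charges on N5 and O9 are gone.

As drawn, from left to right, this step is a 1,3-dipolar cycloaddition of a nitrile oxide to a thiocarbonyl group.

Partner A is `C=C[C:4]#[N+:5][O-:9]`, which bears C4, N5 and O9, and partner B is `COC[CH:1]=[S:6]`, which bears C1 and S6.

Which groups stand next to the reacting atoms? A vinyl group sits on C4. On C1 stand a hydrogen and a methoxymethyl group. S6 carries nothing beyond its bond to C1, and O9 is bound only to N5.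

How long are the new bonds at the transition state? The optimised structure, a saddle point with a single imaginary frequency of 292i cm-1, has C4-S6 at 2.48 Å and O9-C1 at 2.32 Å at the transition state. The finished ring has C4-S6 measuring 1.78 Å at the product end of the path and O9-C1 measuring 1.43 Å.

Now the bonding: the charges are IAO charges and the bond orders are of Wiberg's kind, in the IAO basis, at B3LYP-D3(BJ)/def2-SVP. How far has each new bond come? C4-S6 stands at 25% of its change in bond order at the transition state, and O9-C1 stands at 23% of its change in bond order. C4-S6 and O9-C1 are about equally far along at the transition state, with a synchronicity of 0.97 at the transition state. The transition state is early, and the path runs in one stage.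

What of the three other ring bonds? At the saddle point they stand as C4-N5 with a bond order of 2.11 at the transition state, S6-C1 with a bond order of 1.65 and N5-O9 with a bond order of 1.40.

Which partner hands electrons to the other? Partner A has given up 0.04 e of charge at the transition state, and partner B has taken up 0.04 e of charge at the transition state. The frontier orbitals of the two molecules offer a gap of 4.4 eV from the HOMO of partner A to the LUMO of partner B at B3LYP-D3(BJ)/def2-SVP and a gap of 4.6 eV from the HOMO of partner B to the LUMO of partner A at B3LYP-D3(BJ)/def2-SVP.

How high is the step? For the energies, barriers are counted from the complex of the two partners; unless something else is named they are given in electronic energy, in the gas phase, at ωB97M-V/def2-TZVP//B3LYP-D3(BJ)/def2-SVP. The calculation puts the transition state at a barrier of 7.2 kcal/mol in electronic energy above the complex of the two partners at ωB97M-V/def2-TZVP//B3LYP-D3(BJ)/def2-SVP in the gas phase.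

What does it cost to bend each partner into shape? The electronic distortion energy of partner A at B3LYP-D3(BJ)/def2-SVP in the gas phase, 12.1 kcal/mol, is larger than that of partner B, 2.8 kcal/mol. Against that cost stands an electronic interaction energy of -16.6 kcal/mol between the two distorted partners at the transition state at B3LYP-D3(BJ)/def2-SVP in the gas phase.

Where does the step end? The path closes with a reaction energy in electronic energy between the minima at the two ends of the path at ωB97M-V/def2-TZVP//B3LYP-D3(BJ)/def2-SVP in the gas phase that comes to -45.8 kcal/mol.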